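Consider the reactant end of the path, before any bond has started to change. The step as drawn is `CO[B:3](OC)[CH2:4][C:1](C(C)C)=[O:6]>>CO[B:3](OC)[O:6][C:1](C(C)C)=[CH2:4]`. The step drawn here, read from left to right, is a 1,3-shift of boron from carbon to oxygen in an alpha-boryl ketone. The reactant `CO[B:3]([CH2:4][C:1](=[O:6])C(C)C)OC` is one neutral molecule, a ketone with a dimethoxyboryl group on its alpha carbon. Read along its chain, B3 is bonded to C4, C4 to C1, and C1 to O6. B3 carries two methoxy groups besides C4, so it has three neighbours, all drawn with single bonds. C4 is a methylene carbon standing between the boron and the carbonyl carbon. C1 is that carbonyl carbon, and O6 is its doubly bonded oxygen, with no other neighbour as drawn. B3 and O6 share no bond at this end of the path: two carbons, C4 and C1, stand between them.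

The product `[CH2:4]=[C:1]([O:6][B:3](OC)OC)C(C)C` is also one neutral molecule, made of the same atoms. Here B3 is bonded to three oxygens: those of its two methoxy groups and O6. O6 links B3 to C1. C1 is joined to C4 by a double bond, and C4 is now a terminal methylene with the boron gone from it.

Four bonds change between these two structures. B3-O6 forms, B3-C4 breaks, C4-C1 rises to a double bond, and C1-O6 drops to a single bond. No hydrogen moves in the change as drawn: the two hydrogens of C4 stay on C4. The two methoxy groups stay on B3 and the isopropyl group stays on C1, and none of their own bonds stands among those that change. The reacting atoms are B3, C4, C1 and O6. At these atoms, then, the substituents as drawn are two methoxy groups on the boron, an isopropyl group on the carbonyl carbon and two hydrogens on the methylene carbon.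

At B3LYP-D3(BJ)/def2-SVP in the gas phase: electronic energies, counted from the minimum at the reactant end of the path; a bond's progress is the share made of its change in Wiberg bond order between the path's two ends. 28.0 kcal/mol is the barrier, -10.8 kcal/mol the reaction energy. The saddle point in numbers: B3-O6 1.59 Å (bond order 0.64) and B3-C4 1.87 Å (bond order 0.52). On the mean the two forming and breaking bonds have come 52% of their way at the saddle point; the 59 steps of its class computed alike show a median of 52%, eight of ten between 49% and 54%: this step lies inside that span. Cut in two at their median reaction energy, -13.4 kcal/mol, these steps stand so: the more downhill half has its saddle points at a median of 51%, the other half at 52%: within a point of each other: in this class the two halves do not part; this step is of the less downhill half. Three classes computed alike, in the order of their median reaction energies, each with that median and with the median of how far the bonds have come at its saddle points: a retro-Diels-Alder loss of dinitrogen from the bicyclic adduct of an azine and an alkene, 214 steps: -35.3 kcal/mol, 39%; this step's class, 59 steps: -13.4 kcal/mol, 52%; a four-centre beta-elimination of a 2-substituted ethylsilane, 81 steps: -6.6 kcal/mol, 54%. In 51 of every 100 steps of this step's class the bond that stands in B3-O6's place is further along at the saddle point than the one in B3-C4's, in 0 the other way round; in 49 the two are level or no call can be made; for this step no call can be made. A next step of this step's class has 3 points to allow for around the class's median: eight of ten or more of its steps keep within that.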